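Two structures are in play: `Clc1ccc(/[CH:5]=[CH:9]/[CH2:3][B:2](Cl)Cl)cc1>>Clc1ccc([C@H:5]([B:2](Cl)Cl)[CH:9]=[CH2:3])cc1`. On the left, B2 carries two chlorines and sits on the methylene carbon C3. C3 is joined to C9, and C9 is double-bonded to C5, which carries a hydrogen and the chlorinated aryl ring. On the right, B2 carries the same two chlorines but sits on C5, the carbon with the aryl ring, while C9 and C3 make up a terminal vinyl group. B2-C5 forms and B2-C3 breaks. C3-C9 rises to a double bond, and C9-C5 drops to a single bond.

As drawn, from left to right, this step is a 1,3-borotropic shift of an allylboron compound.

The forecaster pictured a single cyclic transition state in which boron would reach C5 while B2-C3 stretched. It reasoned that both boron-carbon bonds would change in the same motion, with neither clearly leading. It expected one stage, with no intermediate and no hidden shoulder on the path. The forecaster argued that the step should be uphill, because the aryl ring would lose its conjugation with the double bond. It reasoned that an uphill step should push the transition state toward the product side, and it concluded that the transition state would be late. The forecaster expected the barrier to draw on the cost of the cyclic transition state, on the acidity of boron as damped by its chlorines, and on the lost conjugation.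

Now the calculation. Energies are given in electronic energy at B3LYP-D3(BJ)/def2-SVP in the gas phase, unless something else is named, and a barrier is counted from the minimum at the reactant end of the path. By bond order is meant the Wiberg bond order in the IAO basis, by charge the IAO charge.

How many stages does the path run through? The blind forecast that the path would run in one stage holds: the path runs in one stage.

On the climb, B2 is the atom to watch, with its bonds to C5 and C3: 51% into the stretch of the path in which the bonds change, the electronic energy at B3LYP-D3(BJ)/def2-SVP in the gas phase stands at 25.3 kcal/mol above the minimum at the reactant end of the path; B2-C5 is 1.84 Å long (bond order 0.54), B2-C3 is 1.80 Å long (0.62).

Where does the transition state lie? The transition state comes at 57% of the stretch of the path in which the bonds change. The blind forecast that the transition state would be late does not hold: judged by how far the bond changes have come at the transition state, 57% on average (under 40% early, over 60% late), the transition state is central; the per cent of the stretch says where it lies on the way, which is another measure.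

And the two boron-carbon bonds, do they change in one motion or in sequence? B2-C5 is half changed at 48% of the stretch of the path in which the bonds change, and B2-C3 is half changed at 58% of that stretch. The blind forecast that the two bonds would change together along the path has the numbers leaning against it: they put B2-C5 ahead, though not by enough on every measure for a firm call.

How high is the barrier? The calculation gives a barrier in electronic energy above the minimum at the reactant end of the path at ωB97M-V/def2-TZVP//B3LYP-D3(BJ)/def2-SVP in the gas phase that comes to 22.5 kcal/mol. Beside it stands a barrier in electronic energy above the minimum at the reactant end of the path at B3LYP-D3(BJ)/def2-SVP in the gas phase that comes to 26.1 kcal/mol. The blind forecast of 18.0 kcal/mol for the barrier in electronic energy above the minimum at the reactant end of the path at B3LYP-D3(BJ)/def2-SVP in the gas phase was 8.1 kcal/mol too low.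

Beyond the transition state, B2 is again the atom to look at: 75% into the stretch of the path in which the bonds change, the electronic energy at B3LYP-D3(BJ)/def2-SVP in the gas phase stands at 22.0 kcal/mol above the minimum at the reactant end of the path; B2-C5 is 1.62 Å long (bond order 0.82), B2-C3 is 2.23 Å long (0.26).

At 75% of that stretch the path is not yet at its end: the energy there lies 15.8 kcal/mol above the minimum at the product end of the path. The step has a 6.2 kcal/mol reaction energy in electronic energy between the minima at the two ends of the path at B3LYP-D3(BJ)/def2-SVP in the gas phase.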